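The forecaster could see the two reactants, `N[C:6](O)=[O:1]` and `C=[C:3](C)[NH2:9]`, the single product `C=[C:3](C)[O:1][C:6](N)(O)[NH2:9]`, and the list of bonds that change. It could see no length, no bond order and no energy of the saddle point.

The drawn structures give the bookkeeping. N9-C6 forms and C3-O1 forms, while C3-N9 breaks. The double bond drawn between C6 and O1 in the reactant is drawn single in the product. The four reacting atoms, C3, N9, C6 and O1, make up a ring of four atoms at the transition state. In the product C6 carries two amino groups, a hydroxyl group and the oxygen O1, and O1 ties C6 to C3.

The forecaster reasoned that a closed exchange among four atoms, with no proton shuttle and no second molecule to assist, should be costly. It thought that the amino group on C3 shares its lone pair with the neighbouring alkene, and that the bond from C3 to N9 would therefore be reluctant to stretch. The forecaster argued that the same sharing should weaken N9 as a nucleophile. It reasoned that the amino and hydroxyl groups on C6 push electron density into the carbonyl group, so that C6 should be a poor electrophile. The forecaster judged that trading a carbonyl group for a tetrahedral carbon would place the product above the reactants. The forecaster inferred that the transition state should then look like the product. It expected the bond from N9 to C6, driven by the nitrogen lone pair, to be at a rather advanced stage, and it expected the bond from O1 to C3 to be somewhat longer than that one.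

The RGD1 data set gives the saddle point and the energies: electronic energies at B3LYP-D3/TZVP in the gas phase, each side as the set optimised it, each molecule on its own. Ours, on the set's geometries, are the bond orders (Wiberg, IAO basis) and the IAO charges, at B3LYP-D3(BJ)/def2-SVP. The set assigned the saddle point to this reaction with a trained classifier, and it reports no path followed from it at a DFT level.

For the geometry of the four-atom ring, the calculation gives 1.63 Å for N9-C6 and 1.53 Å for C3-O1 and 1.55 Å for C3-N9 at the transition state. The bond orders belong to the same picture: the calculation gives an N9-C6 bond order of 0.70, a C3-O1 bond order of 0.77 and a C3-N9 bond order of 0.84. The carbonyl bond of the carbamic acid shows a C6-O1 bond order of 0.99. On the shares of change: N9-C6 stands at 69% of its change in bond order, and C3-O1 stands at 77% of its change in bond order. For the breaking bond, C3-N9 stands at 27% of its change in bond order. Over the whole set, the three forming and breaking bonds have made 58% of their change in bond order on average. The charges in the ring come out as C6 with a charge of 0.60 e, O1 with a charge of -0.46 e and N9 with a charge of -0.31 e.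

On the energies, the calculation gives an 80.6 kcal/mol barrier above the separate reactants. Between the two sides it gives a reaction energy that comes to 13.1 kcal/mol. For the way back it gives a reverse barrier above the product that comes to 67.5 kcal/mol.

The verdicts can now be set out item by item. On the nitrogen-carbon distance: the blind forecast of 1.70 Å for N9-C6 at the transition state was 0.07 Å too long, which counts as a hit. On the carbon-oxygen distance: the forecast of 1.95 Å for C3-O1 was 0.42 Å too long. On the character of the saddle point: the blind forecast that the transition state would be late does not hold: the transition state is central. On the height: the blind forecast of 50.0 kcal/mol for the barrier was 30.6 kcal/mol too low.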